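Which groups sit on the reacting atoms? In `c1ccc([C:5](c2ncco2)=[O:9])cc1` the carbonyl carbon C5 carries a phenyl ring and an oxazole ring, the oxazole joined through its carbon between the ring nitrogen and the ring oxygen, and O9 is the carbonyl oxygen, with no further group on it. In `[CH:4]#[N+:8][NH-:2]` three atoms stand in a chain: C4 carries one hydrogen and a triple bond to N8, N8 bears a formal positive charge, and N2 carries one hydrogen and a formal negative charge.

What stands on the other side? It holds a single molecule, `c1ccc([C@@:5]2(c3ncco3)[NH:2][N:8]=[CH:4][O:9]2)cc1`.

The step drawn here, read from left to right, is a 1,3-dipolar cycloaddition of a nitrile imine to a carbonyl group.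

Which bonds are new? Two bonds form. C4-O9 joins the carbon end of the chain to the carbonyl oxygen, and N2-C5 joins the nitrogen end of the chain to the carbonyl carbon. The product has a five-membered ring made of C4, N8, N2, C5 and O9.

Which bonds are gone? No bond breaks outright. O9-C5 drops to a single bond. C4-N8 is drawn triple on the left and double on the right.

What stands at these atoms in the product? C5 carries four different groups: O9, N2, the phenyl ring and the oxazole ring, and the drawing gives one configuration at this centre. Neither N8 nor N2 bears a formal charge.

A reaction energy is the difference between the separate, relaxed molecules of the two sides; one set of geometries, optimised at B3LYP-D3(BJ)/def2-SVP, serves both levels; electronic energies in the gas phase are used throughout.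

This step's reaction energy reads -44.4 kcal/mol at B3LYP-D3(BJ)/def2-SVP and -39.6 kcal/mol at B3LYP-D3(BJ)/def2-TZVP; the shift is +4.8 kcal/mol.

Over 67 counted steps of this class, the median shift is +6.4 kcal/mol, with eight of ten between +5.2 kcal/mol and +7.9 kcal/mol; this step is among those counted and lies under that span.

For a further step of this class, the estimate of the reaction energy at B3LYP-D3(BJ)/def2-TZVP is the value at B3LYP-D3(BJ)/def2-SVP plus 6.4 kcal/mol, usually to within 1.5 kcal/mol, that span's farthest reach from its median; it is the shift's spread that the margin measures: how near either level comes to the true value is another matter.

Worked on this step, -44.4 kcal/mol plus 6.4 kcal/mol makes -38.0 kcal/mol; the calculation at B3LYP-D3(BJ)/def2-TZVP has -39.6 kcal/mol; 1.6 kcal/mol apart, outside the margin.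

How often such an estimate holds was counted on some computed cases of the class; for further cases it may hold less often.

With the geometries unchanged, a better level, ωB97M-V/def2-TZVP, gives this step a reaction energy of -53.5 kcal/mol.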